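Let us stand at the reactant end of the path, with every bond still as drawn. Here is the whole reaction for you to read: `COC(=O)O[C:2](=[CH2:3])[CH2:7][CH2:9][C:6](OC(=O)OC)=[CH2:5]>>COC(=O)O[C:2]([CH2:3][CH2:5][C:6](OC(=O)OC)=[CH2:9])=[CH2:7]`. The step drawn here, read from left to right, is a Cope rearrangement. The molecules on the two sides of this step are the same, though atoms have changed places: the step is degenerate.

Take the left side atom by atom. You have an open chain of six carbons, running C3, C2, C7, C9, C6, C5. C3 is a methylene end, joined to C2 by a double bond, and C5 is a methylene end, joined to C6 by a double bond. C2 and C6 each carry a methyl carbonate group through an oxygen atom. C7 and C9 are the two methylene carbons in the middle of the chain, held to each other by a single bond.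

Now read the right side. C3 and C5 are bonded to each other, C7 and C9 stand apart, and the double bonds lie between C2 and C7 and between C6 and C9. So C3-C5 forms and C7-C9 breaks. C2-C7 rises to a double bond, and so does C9-C6. C3-C2 drops to a single bond, and so does C6-C5. The carbonate groups stay in place on C2 and C6.

A word on conventions: unless the sentence names something else, read every energy as electronic energy at B3LYP-D3(BJ)/def2-SVP in the gas phase and every barrier as measured from the minimum at the reactant end of the path. Also, the bond orders are of Wiberg's kind, in the IAO basis and the charges are IAO charges.

At which lengths do you find C3-C5 and C7-C9 near the start of the stretch in which the bonds change? The point at 4% of the stretch of the path in which the bonds change has an electronic energy at B3LYP-D3(BJ)/def2-SVP in the gas phase of 19.1 kcal/mol above the minimum at the reactant end of the path, with 2.57 Å for C3-C5 (bond order 0.05), 1.64 Å for C7-C9 (0.92).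

Where does the transition state lie? 50% of the stretch of the path in which the bonds change lies before the transition state. Judged by how far the bond changes have come at the transition state, 50% on average (under 40% early, over 60% late), the transition state is central; the per cent of the stretch says where it lies on the way, which is another measure.

Look at the atoms C3, C2, C7, C9, C6 and C5 at that saddle point. In the calculation they form a ring of six atoms, and they lie roughly as in the boat form of cyclohexane.

How high does the transition state stand? The climb comes out as a 39.5 kcal/mol barrier in electronic energy above the minimum at the reactant end of the path at B3LYP-D3(BJ)/def2-SVP in the gas phase. Beside it stands a 45.1 kcal/mol barrier in electronic energy above the minimum at the reactant end of the path at ωB97M-V/def2-TZVP//B3LYP-D3(BJ)/def2-SVP in the gas phase. Along the path the bonds change in one stage.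

At which lengths do you find C3-C5 and C7-C9 on the other side of the saddle point? The point at 75% of the stretch of the path in which the bonds change has an electronic energy at B3LYP-D3(BJ)/def2-SVP in the gas phase of 30.0 kcal/mol above the minimum at the reactant end of the path, with 1.84 Å for C3-C5 (bond order 0.79), 2.39 Å for C7-C9 (0.14).

The path goes on beyond the point at 75% of that stretch: the energy there is still 31.3 kcal/mol above the minimum at the product end of the path. The calculation gives a reaction energy of -1.3 kcal/mol in electronic energy between the minima at the two ends of the path at B3LYP-D3(BJ)/def2-SVP in the gas phase.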